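Student: When somebody quotes "the barrier" for this ring closure, which number do they mean?

Tutor: Look at the drawing before any number. The open form is `N#Cc1ccc([C:8](/[CH:5]=[CH:1]\[CH:9]=[CH2:2])=[O:7])cc1`. The carbonyl carbon C8 carries an aryl ring with a cyano group at its far end, and on its other side a chain of four carbons, C5, C1, C9 and C2. C5 and C1 are joined by a double bond drawn cis, and C9 and C2 make up a terminal vinyl group. The closed form is `N#Cc1ccc([C:8]2=[CH:5][CH:1]=[CH:9][CH2:2][O:7]2)cc1`, a six-membered ring. To get there, C2-O7 forms. C8-O7 drops to a single bond, as do C1-C5 and C2-C9, while C5-C8 rises to a double bond and C9-C1 rises to a double bond.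

A forecaster who saw only these structures pictured a thermal pericyclic closure of a six-atom chain with oxygen at one end. It reasoned that the cis double bond would spare the molecule any isomerisation. The forecaster thought that the oxygen lone pair and the polarised carbonyl should make the closure easier than that of an all-carbon chain. The forecaster argued that the cyano group would weaken the oxygen as a nucleophile, and that this should push the barrier up somewhat. For the energy balance it reasoned that the open form should lose some conjugation on closing, but that a sigma bond would replace a pi bond. The forecaster concluded that the two forms should lie close in energy, with the ring expected to be the somewhat steadier one.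

Now a convention is needed: what follows is electronic energy at ωB97M-V/def2-TZVP on geometries from B3LYP-D3(BJ)/def2-SVP in the gas phase wherever nothing else is named, with each barrier counted from the reactant at its lowest located minimum. For the climb to the saddle point the calculation gives a barrier of 22.0 kcal/mol in electronic energy above the reactant at its lowest located minimum at ωB97M-V/def2-TZVP//B3LYP-D3(BJ)/def2-SVP in the gas phase. On that height, the blind forecast of 23.0 kcal/mol for the barrier in electronic energy above the reactant at its lowest located minimum at ωB97M-V/def2-TZVP//B3LYP-D3(BJ)/def2-SVP in the gas phase lies 1.0 kcal/mol over the calculated value and counts as a hit. The closure as a whole comes with a reaction energy of -3.6 kcal/mol in electronic energy between the separate, relaxed molecules of the two sides at ωB97M-V/def2-TZVP//B3LYP-D3(BJ)/def2-SVP in the gas phase. The blind forecast of -4.0 kcal/mol for the reaction energy in electronic energy between the separate, relaxed molecules of the two sides at ωB97M-V/def2-TZVP//B3LYP-D3(BJ)/def2-SVP in the gas phase lies 0.4 kcal/mol under the calculated value and counts as a hit.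

Your question has a second answer once the starting point changes. Followed back from the saddle point, the path ends in a minimum of its own, and counting from it leaves a barrier of 16.8 kcal/mol in electronic energy above the minimum at the reactant end of the path at ωB97M-V/def2-TZVP//B3LYP-D3(BJ)/def2-SVP in the gas phase.

The third thing to vary is the level, with the structures kept as they are: on the geometries optimised at B3LYP-D3(BJ)/def2-SVP, the saddle point's and those of the minima on both sides, the barrier in electronic energy above the reactant at its lowest located minimum in the gas phase comes to 20.9 kcal/mol at B3LYP-D3(BJ)/def2-SVP, 22.1 kcal/mol at B3LYP/6-31G(d), 22.7 kcal/mol at M06-2X/6-31G(d), 22.5 kcal/mol at ωB97X-D/def2-SVP and 22.0 kcal/mol at ωB97M-V/def2-TZVP. Set against the level of the geometries, in electronic energy in the gas phase, the change from B3LYP-D3(BJ)/def2-SVP to B3LYP/6-31G(d)//B3LYP-D3(BJ)/def2-SVP raises the barrier, counted from the reactant at its lowest located minimum, by 1.2 kcal/mol. Likewise, in electronic energy in the gas phase, the change from B3LYP-D3(BJ)/def2-SVP to M06-2X/6-31G(d)//B3LYP-D3(BJ)/def2-SVP raises the barrier, counted from the reactant at its lowest located minimum, by 1.8 kcal/mol. For the remaining functional, in electronic energy in the gas phase, the change from B3LYP-D3(BJ)/def2-SVP to ωB97X-D/def2-SVP//B3LYP-D3(BJ)/def2-SVP raises the barrier, counted from the reactant at its lowest located minimum, by 1.5 kcal/mol.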